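Two molecules stand at the start. The azide `Clc1ccc([N:9]=[N+:5]=[N-:1])cc1` has three nitrogens in a row: N9 carries the chlorophenyl ring, with the chlorine para to it, N5 in the middle has the formal positive charge, and N1 at the free end has the formal negative charge and no substituent. The alkyne `FC(F)(F)C[C:8]#[CH:6]` has its triple bond between C6 and C8. C6 bears a hydrogen. C8 bears a methylene that leads on to a trifluoromethyl group, and the whole substituent is a trifluoroethyl group. Beside the reacting atoms, then, stand one aryl ring, on N9, and one trifluoroethyl group, on C8, while N1 and C6 have no such group.

Which bonds can these two molecules make? The two ends of the azide, N9 and N1, must each bond to one alkyne carbon, and there are two ways to pair them. The path called substituted carbon at terminal nitrogen is drawn as `Clc1ccc([N:9]=[N+:5]=[N-:1])cc1.FC(F)(F)C[C:8]#[CH:6]>>FC(F)(F)C[c:8]1[n:1][n:5][n:9](-c2ccc(Cl)cc2)[cH:6]1`. Here N9-C6 forms and N1-C8 forms, and the product is `FC(F)(F)C[c:8]1[cH:6][n:9](-c2ccc(Cl)cc2)[n:5][n:1]1`. The path called substituted carbon at substituted nitrogen pairs the ends the other way: N9-C8 forms and N1-C6 forms, and the product is `FC(F)(F)C[c:8]1[cH:6][n:1][n:5][n:9]1-c1ccc(Cl)cc1`. Each product is a five-membered ring of three nitrogens and two carbons. In the product of the terminal nitrogen path, C6 lies between N9 and C8. In the other product, N9 and C8 are directly bonded, and the aryl ring and the trifluoroethyl group stand on neighbouring ring atoms.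

Which pairing should the structures favour? A forecaster expected only a weak bias between the two orientations. The forecaster reasoned that neither molecule would act as a strong donor. The forecaster thought that the pull of the trifluoromethyl group through the methylene would shift the accepting orbital of the alkyne toward C6. That carbon should pair best with the donor end of the azide at N9, which would favour N9-C6. The opposite pairing would put the trifluoroethyl group next to the aryl ring, and that contact should penalize the path joining C8 to N9. The forecaster judged that both effects would point the same way and would be small. The forecaster expected that the substituted carbon at terminal nitrogen path would have the lower barrier.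

The level is ωB97M-V/def2-TZVP//B3LYP-D3(BJ)/def2-SVP in the gas phase, the energies are given in electronic energy and a barrier is counted from the separated molecules, unless something else is named. On the barriers themselves, the blind forecast that the substituted carbon at terminal nitrogen path would have the lower barrier does not hold: the barrier in electronic energy above the separated molecules at ωB97M-V/def2-TZVP//B3LYP-D3(BJ)/def2-SVP in the gas phase on the substituted carbon at terminal nitrogen path, 19.2 kcal/mol, and that on the substituted carbon at substituted nitrogen path, 19.4 kcal/mol, are about the same.

What does that leave between the two paths? The barrier in electronic energy above the separated molecules at ωB97M-V/def2-TZVP//B3LYP-D3(BJ)/def2-SVP in the gas phase of the substituted carbon at substituted nitrogen path and that of the substituted carbon at terminal nitrogen path lie 0.2 kcal/mol apart, which counts as about the same. The substituted carbon at terminal nitrogen path and the substituted carbon at substituted nitrogen path lie too close to name a winner.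

The saddle points themselves come next. The bond orders are of Wiberg's kind, in the IAO basis and the charges are IAO charges, at B3LYP-D3(BJ)/def2-SVP. How far have the two new bonds come at each saddle point? The transition state is early in both paths, and the mean share of their change in bond order that the two forming bonds have made at the transition state of the substituted carbon at terminal nitrogen path, 22%, and that at the transition state of the substituted carbon at substituted nitrogen path, 23%, are about the same.

How evenly do the two new bonds share the change? At the transition state of the substituted carbon at terminal nitrogen path, N1-C8 and N9-C6 are about equally far along. Across the pair of paths, the synchronicity at the transition state of the substituted carbon at substituted nitrogen path, 0.89, is smaller than that at the transition state of the substituted carbon at terminal nitrogen path, 0.99.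

What charges do the reacting atoms carry at these saddle points? The new bond N9-C6 runs between N9 with a charge of -0.17 e at the transition state of the substituted carbon at terminal nitrogen path and C6 with a charge of -0.17 e. The new bond N1-C8 runs between N1 with a charge of -0.15 e and C8 with a charge of -0.04 e. Turning to the other path, N9-C8 runs between N9 with a charge of -0.19 e at the transition state of the substituted carbon at substituted nitrogen path and C8 with a charge of -0.01 e. There N1-C6 runs between N1 with a charge of -0.13 e and C6 with a charge of -0.20 e.

Each path ends at its ring, and the two rings can be set side by side. The reaction energy in electronic energy between the separate, relaxed molecules of the two sides at ωB97M-V/def2-TZVP//B3LYP-D3(BJ)/def2-SVP in the gas phase on the substituted carbon at substituted nitrogen path, -71.6 kcal/mol, is higher than that on the substituted carbon at terminal nitrogen path, -73.7 kcal/mol.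

One question remains: what do the barriers come to on the method that supplied the geometries? The barrier in electronic energy above the separated molecules at B3LYP-D3(BJ)/def2-SVP in the gas phase on the substituted carbon at terminal nitrogen path, 13.6 kcal/mol, and that on the substituted carbon at substituted nitrogen path, 13.5 kcal/mol, are about the same.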